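`O=C(Nc1ccc(-n2nc(C(F)(F)F)cc2[S@:3]([CH2:4][CH:6]=[CH2:9])=[O:7])cc1)c1ccncc1F`

Sulfur S3 is the centre here: it carries the oxygen O7, a pyrazole ring with a trifluoromethyl group on it, and an allyl chain whose methylene C4 is bonded to sulfur. C4 is joined to C6, and C6 is double-bonded to the terminal carbon C9. The ring nitrogen next to the sulfur-bearing carbon holds an aryl group, and that aryl group carries an amide linked to a fluoropyridine. The step as drawn is `O=C(Nc1ccc(-n2nc(C(F)(F)F)cc2[S@:3]([CH2:4][CH:6]=[CH2:9])=[O:7])cc1)c1ccncc1F>>c1c(nn(c1[S:3][O:7][CH2:9][CH:6]=[CH2:4])-c1ccc(cc1)NC(c1ccncc1F)=O)C(F)(F)F`.

Comparing the two sides, C9-O7 forms and C4-S3 breaks. S3-O7 falls to a single bond, C6-C4 rises to a double bond and C9-C6 becomes single. The reaction is a [2,3]-sigmatropic shift of an allyl sulfoxide.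

The forecaster judged the barrier against simple allyl aryl sulfoxides, and it reasoned that these interconvert slowly. The forecaster reasoned that the electron-poor pyrazole should stabilise the sulfur of the product and should weaken the bond from C4 to sulfur. It expected the same ring to make the oxygen a little less nucleophilic. The forecaster concluded that these effects should largely cancel and should leave a net lowering. It expected the remote amide and fluoropyridine to play no direct part. The forecaster reasoned that C4-S3 should stay long at the transition state because sulfur has large orbitals. It expected C9-O7 to be well stretched there, in a fairly synchronous shift.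

For scale, the calculation returns C4-S3 at 1.83 Å at the reactant end and C9-O7 measuring 1.44 Å at the product end of the path. The optimised saddle point shows 2.03 Å for C9-O7 and 2.41 Å for C4-S3 in the transition state. On the forming bond, the forecast of 2.10 Å for C9-O7 was 0.07 Å too long. The forecast of 2.37 Å for C4-S3 lay 0.04 Å too short.

The bond orders are of Wiberg's kind, from GFN2-xTB. The saddle point carries a C9-O7 bond order of 0.32 in the transition structure and a C4-S3 bond order of 0.36. The sulfur-oxygen link and the allyl unit carry an S3-O7 bond order of 1.62, a C6-C4 bond order of 1.49 and a C9-C6 bond order of 1.46.

Now the energy. Gas-phase electronic energy is meant, measured from the reactant-side minimum, where nothing else is named. Both energies and geometries come from a neural network potential named OrbMol v2. The climb comes out as a barrier of 24.0 kcal/mol. The blind guess of 21.0 kcal/mol for the barrier was 3.0 kcal/mol too low. The step as a whole comes with a -3.6 kcal/mol reaction energy, between the path's two minima. The path was traced from one starting conformer. The potential aims to copy ωB97M-V/def2-TZVPD. To match DFT on like steps, the energy of the saddle point was lowered by three tenths of a kcal/mol. The gas-phase reaction energy does not settle the direction: in solution an allylic sulfoxide is usually more stable than its sulfenate, though less so with an electron-poor ring on sulfur.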